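The alkene `CC(C)/[CH:8]=[CH:1]/C` has two doubly bonded carbons, C1 and C8, each carrying one hydrogen: C1 bears a methyl group and C8 an isopropyl group. The partner `FC(F)(F)[C:5](=[O:9])[O:10][OH:2]` is a peracid with a trifluoromethyl group on the carbonyl carbon C5. C5 also carries the carbonyl oxygen O9 and the peroxide oxygen O10, and O10 is joined to O2, which bears H2. The reaction as drawn is `CC(C)/[CH:8]=[CH:1]/C.FC(F)(F)[C:5](=[O:9])[O:10][OH:2]>>CC(C)[C@H:8]1[C@H:1](C)[O:2]1.FC(F)(F)[C:5]([OH:9])=[O:10]`. The step drawn here, read from left to right, is an epoxidation of an alkene by a peracid (the Prilezhaev reaction). Three bonds form in this step, C1-O2, C8-O2 and H2-O9, and two break, O2-H2 and O2-O10. O2 passes from the peroxide chain to the two alkene carbons, and H2 passes from O2 to O9.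

From the structures one would expect both alkyl groups to donate some electron density into the pi bond of the alkene. The forecaster reasoned that the trifluoromethyl group would make O2 more electrophilic and lower the barrier. It reasoned that H2 would complete its shift to O9 only once O2 had been handed to the alkene. The forecaster concluded that O2-O10 would break ahead of O2-H2. The transition state was expected to be central, with the new carbon-oxygen bonds partly formed and the oxygen-oxygen bond partly broken. The forecaster pictured a single concerted descent with no hidden intermediate. The path should then run in one stage.

The path itself comes next. Unless the sentence names something else, read every energy as electronic energy at B3LYP-D3(BJ)/def2-SVP in the gas phase and every barrier as measured from the complex of the two partners. By bond order is meant the Wiberg bond order in the IAO basis. The atoms to watch are O2 and H2. 2% of the way along the stretch of the path in which the bonds change, the electronic energy at B3LYP-D3(BJ)/def2-SVP in the gas phase lies 8.0 kcal/mol above the complex of the two partners; C1-O2 measures 2.45 Å (bond order 0.07), C8-O2 measures 2.44 Å (0.07), H2-O9 measures 1.85 Å (0.07), O2-H2 measures 0.99 Å (0.77), O2-O10 measures 1.52 Å (0.86).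

Where does the transition state lie? The transition state comes at 26% of the stretch of the path in which the bonds change. The blind forecast that the transition state would be central does not hold: the several forming and breaking bonds have made 20% of their change in bond order at the transition state, on average: by that measure (under 40% early, over 60% late) it is early; where it lies on the way, in per cent of the stretch, is another measure.

How high does it stand? The calculation gives a 19.6 kcal/mol barrier at ωB97M-V/def2-TZVP//B3LYP-D3(BJ)/def2-SVP in the gas phase, in electronic energy, above the complex of the two partners. The path's own profile has an 11.8 kcal/mol barrier at B3LYP-D3(BJ)/def2-SVP in the gas phase, in electronic energy, above the complex of the two partners. The blind forecast of 15.0 kcal/mol for the barrier in electronic energy above the complex of the two partners at B3LYP-D3(BJ)/def2-SVP in the gas phase came out 3.2 kcal/mol too high.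

Do the bonds change together or one after the other? Along the path C1-O2 and C8-O2 change together, and along the path H2-O9 and O2-H2 change together. Now the two bonds at O2 that break. The blind forecast that O2-O10 would change before O2-H2 along the path holds: along the path O2-O10 changes before O2-H2. O2-O10 is half changed at 32% of the stretch of the path in which the bonds change, while O2-H2 is half changed at 91% of that stretch. As for the shape of the path, the blind forecast that the path would run in one stage holds: the path runs in one stage.

H2 and its two oxygen partners, O2 and O9, are the atoms to look at in the next point. 98% of the way along the stretch of the path in which the bonds change, the electronic energy at B3LYP-D3(BJ)/def2-SVP in the gas phase lies 37.1 kcal/mol below the complex of the two partners; C1-O2 measures 1.48 Å (bond order 0.87), C8-O2 measures 1.51 Å (0.86), H2-O9 measures 1.21 Å (0.57), O2-H2 measures 1.46 Å (0.27), O2-O10 measures 2.44 Å (0.01). At 98% of that stretch the path is not yet at its end: the energy there lies 27.9 kcal/mol above the minimum at the product end of the path. The step has a reaction energy of -65.0 kcal/mol at B3LYP-D3(BJ)/def2-SVP in the gas phase, in electronic energy, between the minima at the two ends of the path.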